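Let us put on the board what the forecaster has, and what is kept away from it. It has the two drawn structures, `C[C:3]1=[C:5](C)[CH2:7][CH2:1]1` and `C[C:3]([C:5](C)=[CH2:7])=[CH2:1]`, the list of bonds that change, and the questions. It has no geometry and no energy from any calculation.

We read the drawings ourselves. The reactant is a four-membered ring of C1, C3, C5 and C7, with a methyl group on C3 and another on C5. C7-C1 breaks. C7-C5 rises to a double bond, C1-C3 rises to a double bond, and C5-C3 drops to a single bond. The product is an open chain with a methylene group at either side.

Now the forecaster's reasoning, in brief. The forecaster reasoned that the small ring costs the reactant energy and that the product gains conjugation. The step should therefore release some energy, in its view. The forecaster thought the methyl groups would stabilise the ring double bond of the reactant somewhat more than the transition state. It reasoned that this should put the barrier slightly above that of the unsubstituted ring, and that the methyl groups would have no say in the twisting of the methylene groups. For C7-C1, the forecaster pictured rotating termini that would keep considerable overlap at the transition state. The stretch should then be somewhat under the middle of the whole change in distance, it reasoned. The forecaster concluded from this stretch and from the expected release of energy that the transition state would be early.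

The RGD1 data set reports no path followed from this saddle point at a DFT level; it assigned the saddle point to this reaction with a trained classifier. The saddle point and the energies are the set's: electronic energies at B3LYP-D3/TZVP in the gas phase, each side as the set optimised it. Ours, at B3LYP-D3(BJ)/def2-SVP on the set's geometries, are the bond orders (Wiberg, IAO basis) and the IAO charges.

We take the geometry before the energies. The optimised saddle point has C7-C1 at 2.16 Å at the transition state. On that distance, the forecast of 2.14 Å for C7-C1 was 0.02 Å too short, which counts as a hit.

The bond orders come next on our board. Around the ring of four reacting atoms we write C7-C1 with a bond order of 0.63, C7-C5 with a bond order of 1.35 and C1-C3 with a bond order of 1.35. The remaining side of the ring is C5-C3 with a bond order of 1.51. For the breaking bond as a share: C7-C1 has made 37% of its change in bond order. The blind forecast that the transition state would be early holds: the saddle point is early.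

That leaves the three energies. Between the two sides the data set has a reaction energy of -6.9 kcal/mol. For the back reaction we note a reverse barrier above the product that comes to 42.7 kcal/mol. In the forward direction the calculation gives a barrier of 35.8 kcal/mol above the reactant. As to this height, the blind forecast of 36.0 kcal/mol for the barrier was 0.2 kcal/mol too high, which counts as a hit.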